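Which bonds have to be made and broken, read by their atom labels off `C[Se@:1](=[O:5])[CH2:7]/[CH:8]=[CH:2]/C1OCCO1>>C[Se:1][O:5][C@@H:2](C1OCCO1)[CH:8]=[CH2:7]`? C2-O5 forms and C7-Se1 breaks. The step drawn here, read from left to right, is a [2,3]-sigmatropic rearrangement of an allylic sulfoxide or selenoxide (the Mislow-Evans type).

What is the molecule on the left? It is an allyl methyl selenoxide. Se1 carries a methyl group, the doubly bonded O5 and the chain through C7, and it is a stereocentre as drawn. That chain runs from the methylene carbon C7 to the E double bond between C8 and C2. C2 carries a hydrogen and a dioxolane ring, attached through the ring carbon that lies between the two ring oxygen atoms.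

What stands on the right? Se1 has two single bonds, one to its methyl group and one to O5, and O5 links it to C2. C2 is a stereocentre as drawn, bearing a hydrogen, O5, the dioxolane ring and C8. C8 and C7 make up a terminal vinyl group.

Which other bonds change as drawn? C8-C7 rises to a double bond, C2-C8 drops to a single bond, and Se1-O5 drops to a single bond. At the transition state, Se1, O5, C2, C8 and C7 form a ring of five atoms.

A reaction energy is the difference between the reactant and the product, each at its lowest located minimum; the two levels differ in how the energy is computed, not in the structures: the geometries are those of B3LYP-D3(BJ)/def2-SVP; the energies are electronic, in the gas phase. The reaction energy of this step is -17.2 kcal/mol at B3LYP-D3(BJ)/def2-SVP, -14.4 kcal/mol at ωB97M-V/def2-TZVP; that is a shift of +2.8 kcal/mol. For this class (191 counted steps), the same change of level shifts the reaction energy by +8.4 kcal/mol in the median, by +2.1 kcal/mol to +10.9 kcal/mol in eight of ten; among those counted, this step lies inside that span. For a further step of this class, add 8.4 kcal/mol to its reaction energy at B3LYP-D3(BJ)/def2-SVP to estimate the one at ωB97M-V/def2-TZVP, allowing 6.3 kcal/mol (how far that span reaches from its median); that margin is on the change of level alone; in this class the margin exceeds half of the median shift (6.3 kcal/mol against 8.4 kcal/mol): eight of ten counted steps shift the same way, by anything from +2.1 kcal/mol to +10.9 kcal/mol, so the rule gives the direction rather than the size. Applied to this step, the rule turns -17.2 kcal/mol into -8.8 kcal/mol (plus 8.4 kcal/mol); at ωB97M-V/def2-TZVP the calculation gives -14.4 kcal/mol, a gap of 5.6 kcal/mol, inside the margin; if the 8.4 kcal/mol is left out, the gap comes to 2.8 kcal/mol, which is less: this step fares better without the rule.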